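The bonds to be made and broken are read from the labels of `[CH2:7]=[CH:4][CH:9]=[O:2].CCO[CH:5]=[CH2:1]>>CCO[C@H:5]1[CH2:7][CH:4]=[CH:9][O:2][CH2:1]1`. As drawn, from left to right, this step is a hetero-Diels-Alder reaction of a heterodiene with an alkene. On the left stand two molecules: acrolein, `[CH2:7]=[CH:4][CH:9]=[O:2]`, whose C7, C4, C9 and O2 form a chain of four atoms with the carbonyl oxygen O2 at its end, and ethyl vinyl ether, `[CH2:1]=[CH:5]OCC`, whose double bond joins C5 and C1. On the right stands one molecule, `CCO[C@H:5]1[CH2:7][CH:4]=[CH:9][O:2][CH2:1]1`, a dihydropyran: a six-membered ring with one oxygen atom. Two bonds are new there: C7-C5, between the methylene end of acrolein and the ether's substituted carbon, and O2-C1, between the carbonyl oxygen and the methylene end of the ether. C7-C4, C9-O2 and C5-C1 each drop to a single bond, and C4-C9 rises to a double bond. What is gone is the second bond of each of those three double bonds. The ethoxy group sits on C5, which is a stereocentre in the product, drawn as one enantiomer. The two reaction energies told here are taken between the separate, relaxed molecules of the two sides, as the product side's energy less the reactant side's; in this class two molecules become one; the geometries, the harmonic frequencies and the energies all come from one level, B3LYP-D3(BJ)/def2-SVP in the gas phase; each species counts as an ideal gas at 1 atm, 298.15 K. In electronic energy the reaction energy is -26.9 kcal/mol, in free energy -8.6 kcal/mol: this step's correction comes to +18.3 kcal/mol. The entropy term alone comes to +14.3 kcal/mol: the product is one molecule where two moved and turned freely, and that motion is now vibration; the rest of the correction, +4.0 kcal/mol, is zero-point energy and thermal enthalpy. Class aside, over 22,021 computed steps in which two molecules become one, none larger than 28 non-hydrogen atoms, the corrections have their median at +18.1 kcal/mol; +16.1 kcal/mol to +19.7 kcal/mol holds four in five; where no class is known, add 18.1 kcal/mol to the electronic reaction energy and keep a margin of 2.0 kcal/mol. That margin comes from the classes counted, most of them cycloadditions, and does not hold for every class: many steps that join two molecules add only about 15 kcal/mol. In this class by itself 174 steps are counted: a median correction of +19.1 kcal/mol, with four in five from +18.3 kcal/mol to +19.8 kcal/mol; this step's own correction lies at the lower end of that range. The class's rule gives a further step's reaction energy in free energy as its electronic reaction energy plus 19.1 kcal/mol, give or take 0.8 kcal/mol (how far that range reaches from its median); the two margins come from how far the corrections scatter; the error of the level itself is in neither. On this step, by the count of molecules alone, -26.9 kcal/mol plus 18.1 kcal/mol gives -8.8 kcal/mol, 0.2 kcal/mol from the computed -8.6 kcal/mol: inside the count's margin of 2.0 kcal/mol. The class's rule yields -26.9 kcal/mol plus 19.1 kcal/mol, that is -7.8 kcal/mol, and leaves 0.8 kcal/mol to the computed -8.6 kcal/mol: inside the class's margin of 0.8 kcal/mol; on this step the rule by the count of molecules is the closer of the two.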